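Let us start with what is drawn on the board: `C=C/[CH:6]=[N+:4](\C)[CH2-:9].CO[CH:8]=[CH2:7]>>C=C[C@H:6]1[N:4](C)[CH2:9][CH2:7][C@H:8]1OC`. Both reactions use the same dipole, `C=C/[CH:6]=[N+:4](/[CH2-:9])C`, with a vinyl group on C6, a methyl group on N4 and a bare methylene end at C9. Across from it stands a terminal alkene, with C7 as its methylene end and C8 as the carbon that carries the group we vary. In the methoxy member, `[CH2:7]=[CH:8]OC`, an oxygen sits directly on C8. In the methoxymethyl member, `[CH2:7]=[CH:8]COC`, a methylene stands between that oxygen and C8. The change therefore sits on an atom that gains a bond: C6-C8 forms and C9-C7 forms, so a five-membered ring closes through N4.

What would we read from these drawings alone? The forecaster reasoned that the ylide would accept density from the alkene in the productive interaction, a premise that is probably mistaken, since such an electron-rich ylide normally acts as the donor. It expected the oxygen on C8 to raise the filled orbital of the alkene and to enlarge its coefficient on C7. The forecaster thought that C8 might be less willing to accept C6, but it judged the orbital gain to weigh heavier. The forecaster expected the methoxymethyl arm to bring no such electronic benefit. The forecaster concluded that the methoxy member would have the lower barrier, and it guessed how wide the gap would be.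

Before we write any energy on the board, we fix the convention: the level is ωB97M-V/def2-TZVP//B3LYP-D3(BJ)/def2-SVP in the gas phase, the energies are given in electronic energy and a barrier is counted from the separated molecules, unless something else is named. Now the ordering of the two members: the blind forecast that the methoxy member would have the lower barrier does not hold: the barrier in electronic energy above the separated molecules at ωB97M-V/def2-TZVP//B3LYP-D3(BJ)/def2-SVP in the gas phase for the methoxymethyl member, -2.2 kcal/mol, is lower than that for the methoxy member, 4.8 kcal/mol. The blind forecast of 2.5 kcal/mol for the gap by which the methoxy member would lie below the other, both barriers taken in electronic energy above the separated molecules at ωB97M-V/def2-TZVP//B3LYP-D3(BJ)/def2-SVP in the gas phase, came out 9.5 kcal/mol too large. Going from the oxygen on C8 to the methylene on C8, the barrier in electronic energy above the separated molecules at ωB97M-V/def2-TZVP//B3LYP-D3(BJ)/def2-SVP in the gas phase of the methoxymethyl member lies 7.0 kcal/mol below that of the methoxy member.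

Now we look at each saddle point. The methoxy member has an endo transition state with five reacting atoms in its ring, and the methoxymethyl member has an endo transition state with five reacting atoms in its ring. The group sits on C8. The bond to ask about at once is C6-C8, and then C9-C7 at the other end of the alkene. As drawn, C8-C7 drops to a single bond and C6-N4 drops to a single bond.

For the bonds we need a yardstick: bond orders are Wiberg bond orders in the IAO basis, at B3LYP-D3(BJ)/def2-SVP. How far have C6-C8 and C9-C7 come in each member? The two members are about the same in the mean share of their change in bond order that the two forming bonds have made, the share of its change in bond order that C6-C8 has made, the share of its change in bond order that C9-C7 has made and the synchronicity, all at the transition state. And where on the path do the two saddle points stand? The transition state is early in both members.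

Where does each step end? The reaction energy in electronic energy between the separate, relaxed molecules of the two sides at ωB97M-V/def2-TZVP//B3LYP-D3(BJ)/def2-SVP in the gas phase for the methoxymethyl member, -70.3 kcal/mol, is lower than that for the methoxy member, -64.8 kcal/mol. One comparison remains for the board: the barrier in electronic energy above the separated molecules at B3LYP-D3(BJ)/def2-SVP in the gas phase for the methoxymethyl member, -6.3 kcal/mol, is lower than that for the methoxy member, 1.5 kcal/mol.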